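`Fc1c(F)c(F)c([C:1]#[N+:5][CH2-:6])c(F)c1F.C[C:9](C(F)(F)F)=[O:7]>>C[C@:9]1(C(F)(F)F)[C:1](c2c(F)c(F)c(F)c(F)c2F)=[N:5][CH2:6][O:7]1`

`COc1cccc([C:1]#[N+:5][CH2-:6])c1.C[C:9](C(F)(F)F)=[O:7]>>COc1cccc([C:1]2=[N:5][CH2:6][O:7][C@@:9]2(C)C(F)(F)F)c1`

The pair shown is made of two reactions of a single class: each time, from left to right as drawn, a 1,3-dipolar cycloaddition of a nitrile ylide to a carbonyl group.

One change separates the two structures: the aryl group on C1, pentafluorophenyl in the pentafluorophenyl member and 3-methoxyphenyl in the 3-methoxyphenyl member. Left-hand side of each member: two separate molecules. One is the nitrile ylide, drawn with C1 triple-bonded to N5, a positive formal charge on N5 and a negative one on the methylene end, C6. The other is a ketone, identical in the two members: C9 double-bonded to O7, with a methyl group and a trifluoromethyl group on C9. Right-hand side: one molecule, holding a five-membered ring of C1, N5, C6, O7 and C9.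

For both members, the new bonds are C1-C9 and C6-O7. C9-O7 drops to a single bond. The carbon-nitrogen triple bond of the ylide is drawn double in the ring, and the two formal charges are gone. No connection between two atoms disappears outright.

The aryl group stands directly on C1 on both sides, so it sits on an atom whose bonds change. In the pentafluorophenyl member, a fluorine occupies each of the five remaining positions of the aryl ring. In the 3-methoxyphenyl member, the methoxy group stands meta, two ring bonds away from the ring carbon attached to C1.

The same structures, those optimised at B3LYP-D3(BJ)/def2-SVP, are used at both levels; only the level changes; the reaction energies stay electronic and in the gas phase; a difference of 1.0 kcal/mol or less is too close to call; above that, the lower reaction energy is the more negative or less positive one; either member's reaction energy is a difference between the separate, relaxed molecules of the two sides: right-hand side less left-hand side.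

At B3LYP-D3(BJ)/def2-SVP the reaction energy of the pentafluorophenyl member is -57.8 kcal/mol and that of the 3-methoxyphenyl member -59.6 kcal/mol; the 3-methoxyphenyl member's reaction energy is the lower of the two, by 1.8 kcal/mol.

At ωB97M-V/def2-TZVP, -63.6 kcal/mol is computed as the reaction energy of the pentafluorophenyl member, -64.0 kcal/mol as that of the 3-methoxyphenyl member; neither is named as the lower, since 0.4 kcal/mol is too close to call.

On paper, the 3-methoxyphenyl member's reaction forwards and the pentafluorophenyl member's backwards add up to an exchange, whose energy is the 3-methoxyphenyl member's reaction energy less the pentafluorophenyl member's.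

Putting ωB97M-V/def2-TZVP in place of B3LYP-D3(BJ)/def2-SVP shifts the pentafluorophenyl member's reaction energy by -5.8 kcal/mol and the 3-methoxyphenyl member's by -4.4 kcal/mol: the difference goes from -1.8 kcal/mol to -0.4 kcal/mol, a change of 1.4 kcal/mol.

In this class, where 38 pairs of 39 reactions are counted, this change of level shifts a reaction energy by 6.0 kcal/mol and the difference within a pair by 0.2 kcal/mol, median sizes; in eight pairs out of ten the difference changes by at most 0.5 kcal/mol; 26 pairs can be ranked at B3LYP-D3(BJ)/def2-SVP, and at ωB97M-V/def2-TZVP the ranking is unchanged in 23, reversed in none and lost, as too close, in 3; this pair is one of the pairs counted for the class.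

For a pair of the class that was not counted, carry the difference at B3LYP-D3(BJ)/def2-SVP over unchanged; eight times out of ten the difference at ωB97M-V/def2-TZVP lies within 0.5 kcal/mol of that; the ranking is kept in 23 of 26 ranked pairs; a difference changes by 0.2 kcal/mol in the median, a reaction energy on its own shifts by 6.0 kcal/mol: at least twice as much; the accuracy of either level is not what these counts test.

For this pair the rule is off by 1.4 kcal/mol, a miss outside the 0.5 kcal/mol that covers eight pairs in ten; and a ranking is possible at B3LYP-D3(BJ)/def2-SVP (the 3-methoxyphenyl member lower) but not at ωB97M-V/def2-TZVP.

How often such an estimate holds was counted on some computed cases of the class; for further cases it may hold less often.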